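`Cl/[CH:7]=[CH:3]/[CH+]/[CH:9]=[CH:1]/[c:4]1ccccc1`

A chlorine atom sits on C7 and a phenyl group, attached through C4, sits on C1, at the two ends of the five-carbon chain in `Cl/[CH:7]=[CH:3]/[CH+]/[CH:9]=[CH:1]/[c:4]1ccccc1>>Cl[C@@H:7]1[CH+:3]C=[CH:9][C@H:1]1[c:4]1ccccc1`.

The step drawn here, read from left to right, is a 4 pi electrocyclic ring closure of a pentadienyl cation.

What is the reactant? It is the open chain `Cl/[CH:7]=[CH:3]/[CH+]/[CH:9]=[CH:1]/[c:4]1ccccc1`, with a formal positive charge drawn on its middle carbon. That carbon carries no label and bears one hydrogen. On one side of it stands the double bond C7-C3, and on the other side stands the double bond C9-C1.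

What sits at the reacting atoms? C7 bears the chlorine and one hydrogen, and C1 bears the phenyl group and one hydrogen. C3 and C9 each bear one hydrogen. Both double bonds are drawn trans: the chlorine stands across C7-C3 from the rest of the chain, and the phenyl group stands across C9-C1 from it.

Which bonds change? C7 and C1 are joined, so a ring closes, and C7-C1 is the new bond. C7-C3 drops to a single bond. C9-C1 also drops to a single bond.

What is new in the product? The product `Cl[C@@H:7]1[CH+:3]C=[CH:9][C@H:1]1[c:4]1ccccc1` is a five-membered carbon ring. In it, C7 and C1 are neighbouring ring carbons with a drawn configuration, the one holding the chlorine and the other the phenyl group. The formal positive charge is now drawn on C3, and the one double bond of the ring joins C9 to the unlabelled carbon.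

Both barriers are electronic energies in the gas phase, counted from the reactant at its lowest located minimum, on geometries from B3LYP-D3(BJ)/def2-SVP.

This step's barrier reads 27.9 kcal/mol at B3LYP/def2-SVP and 24.5 kcal/mol at B3LYP-D3(BJ)/def2-SVP, a move by -3.4 kcal/mol. Among the 188 steps of its class computed alike the median move is -1.3 kcal/mol; between -2.4 kcal/mol and -0.2 kcal/mol lie eight of ten: this step lies under the lower end of that span. Add the class's median to a barrier at B3LYP/def2-SVP: in eight of ten or more of these steps the sum lay within 1.1 kcal/mol of the barrier at B3LYP-D3(BJ)/def2-SVP; on a next step of the class allow for as much. For this step the sum did not come within the allowance: 26.6 kcal/mol, 2.1 kcal/mol from its barrier at B3LYP-D3(BJ)/def2-SVP; taken as it is, the barrier at B3LYP/def2-SVP misses that at B3LYP-D3(BJ)/def2-SVP by 3.4 kcal/mol; this step is itself among the 188 steps counted.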